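`[CH:8]#[N+:5][NH-:6].COc1cccc([C:1]#[CH:3])c1>>COc1cccc(-[c:1]2[cH:8][n:5][nH:6][cH:3]2)c1`

`[CH:8]#[N+:5][NH-:6].Fc1cc(F)cc([C:1]#[CH:3])c1>>Fc1cc(F)cc(-[c:1]2[cH:8][n:5][nH:6][cH:3]2)c1`

The two reactions shown share their class: either one, taken from left to right as drawn, is a 1,3-dipolar cycloaddition of a nitrile imine to an alkyne.

One group is swapped between the two drawings: the 3-methoxyphenyl member has a 3-methoxyphenyl group on C1, and the 3,5-difluorophenyl member has a 3,5-difluorophenyl group there. C1 is one of the atoms whose bonds change, so the swapped group sits directly on such an atom, on the left-hand side and on the right. Within that group, the methoxy oxygen and the two fluorines are further off: they hang on phenyl carbons meta to the carbon bonded to C1.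

Left-hand side of each reaction: two molecules. One is the nitrile imine, the same in both members, with C8 carrying a hydrogen and triple-bonded to N5, and N5 bonded to N6, which carries the other hydrogen; N5 is drawn with a positive formal charge and N6 with a negative one. The other is the alkyne, whose C1-C3 triple bond ends in C3 with its hydrogen. Right-hand side: one molecule, with a five-membered ring of C1, C8, N5, N6 and C3, drawn without formal charges. Two bonds are new, C8-C1 and N6-C3. No bond between labelled atoms is gone; C8-N5 and C1-C3 are triple on the left and ring bonds on the right.

Both reaction energies are defined alike: the difference between the separate, relaxed molecules of the two sides, with the left-hand side subtracted; lower means more negative or less positive, and a lower member is named only where the two differ by more than 1.0 kcal/mol; the four numbers rest on the structures optimised at B3LYP-D3(BJ)/def2-SVP; only the level changes; the reaction energies stay electronic and in the gas phase.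

Taken at B3LYP/def2-SVP, the reaction energy is -103.7 kcal/mol in the 3-methoxyphenyl member's case and -105.0 kcal/mol in the 3,5-difluorophenyl member's: a difference of 1.3 kcal/mol, and the 3,5-difluorophenyl member lies lower.

The 3-methoxyphenyl member's reaction energy at B3LYP-D3(BJ)/def2-SVP amounts to -109.0 kcal/mol, the 3,5-difluorophenyl member's to -110.3 kcal/mol; the 3,5-difluorophenyl member's reaction energy is the lower of the two, by 1.3 kcal/mol.

Subtracting the 3-methoxyphenyl member's reaction energy from the 3,5-difluorophenyl member's gives the energy of a formal exchange: the 3,5-difluorophenyl member's reaction forwards, the 3-methoxyphenyl member's backwards.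

As the level changes, the 3-methoxyphenyl member's reaction energy shifts by -5.3 kcal/mol, the 3,5-difluorophenyl member's by -5.3 kcal/mol; the difference is -1.3 kcal/mol both times: unchanged to the tenth.

In this class, where 190 pairs of 199 reactions are counted, by size, reaction energies shift by 7.4 kcal/mol in the median and differences change by 0.5 kcal/mol; eight in ten differences change by no more than 1.1 kcal/mol; 147 pairs can be ranked at B3LYP/def2-SVP, and at B3LYP-D3(BJ)/def2-SVP the ranking is unchanged in 132, reversed in none and lost, as too close, in 15; this pair was itself counted for the class.

Looking ahead to the next pair of this class, the difference at B3LYP/def2-SVP serves as the estimate at B3LYP-D3(BJ)/def2-SVP, to within 1.1 kcal/mol eight times out of ten; in 132 of the 147 ranked pairs the lower member stays the same; for a single reaction energy the median shift is 7.4 kcal/mol: at least twice a difference's 0.5 kcal/mol; whether either level is right in itself, these counts do not say.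

The rule holds exactly here: the difference is the same to the tenth at both settings; the ranking is the same both times: the 3,5-difluorophenyl member lies lower at B3LYP/def2-SVP and at B3LYP-D3(BJ)/def2-SVP.

How often such an estimate holds was counted on some computed cases of the class; for further cases it may hold less often.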